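`C=[CH:6][N@@H+:7]([C@H](C)N)[C-:2]=[CH2:9]`

Bonds to settle here: C2-C6 has to form and N7-C6 has to break, in `C=[CH:6][N@@H+:7]([C@H](C)N)[C-:2]=[CH2:9]>>C=[CH:6][C:2](=[CH2:9])[NH:7]C(C)N`. A carbon-carbon bond forms and a carbon-nitrogen bond breaks: this step and the other members of its class, steps that start from one molecule, taken from a public data set and computed anew, share this pattern of bonds. The class takes in which changing bonds share an atom and leaves out all else in a structure; in size the members go up to 10 non-hydrogen atoms. Now the reactant, atom by atom. It is one molecule with two formal charges, plus on N7 and minus on C2. N7 is an ammonium nitrogen with four substituents: one hydrogen, C2, C6 and the carbon of an aminoethyl arm. That arm's carbon bears a methyl group, an amino group and one hydrogen, and it is drawn as a stereocentre, as is N7. C2 is the anionic vinyl carbon: it has no hydrogen, just N7 and a double bond to the methylene end C9. C6 belongs to the second vinyl group on N7: it holds one hydrogen and a double bond to a methylene end of its own. C2 and N7 are direct neighbours, and in this step the vinyl group of C6 leaves N7 and ends up on C2. One molecule goes in and one comes out, with the same atoms. The product is a neutral diene: the new C2-C6 bond joins the two vinyl units, C2 now bears C6, and N7 is an uncharged secondary amine nitrogen on that carbon. In this class one molecule passes through the saddle point; its barriers here are measured from the minimum at the reactant end of the path, at B3LYP-D3(BJ)/def2-SVP, gas phase, on that level's own geometries and harmonic frequencies. The zero-point energy is the vibrational energy left at absolute zero; the saddle point's share less the starting point's is added to the electronic barrier. A correction of -1.3 kcal/mol leads from this step's barrier of 27.7 kcal/mol in electronic energy to 26.4 kcal/mol with zero-point energy. 135 steps of the class are counted: their median correction is -1.7 kcal/mol, and four of five run from -2.8 kcal/mol to -1.0 kcal/mol; this step's correction lies inside that range. With only the electronic barrier of a further step in hand: take off 1.7 kcal/mol, keep 1.1 kcal/mol as margin; at least four of five counted steps lay inside. 27.7 kcal/mol less 1.7 kcal/mol leaves 26.0 kcal/mol; computed: 26.4 kcal/mol; the gap, 0.4 kcal/mol, lies inside the margin.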